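Start with what is drawn. `CC(C)[C:2]([CH:3]=[CH2:6])=[O:1]` has an isopropyl group on the carbonyl carbon C2. O1 is double-bonded to C2, and C2 also carries the vinyl unit, with C3 next to it and C6 as a bare methylene end. `C1[CH:4]=[CH:9]1` is a three-membered ring: C4 and C9 share the double bond and carry one hydrogen each, and the third ring atom is a methylene.

Written out, the step is `CC(C)[C:2]([CH:3]=[CH2:6])=[O:1].C1[CH:4]=[CH:9]1>>CC(C)[C:2]1=[CH:3][CH2:6][C@H:4]2C[C@H:9]2[O:1]1`. Two bonds must form: C6-C4 forms, and O1-C9 forms. C3-C2 rises to a double bond. C6-C3 drops to a single bond, C2-O1 drops to a single bond, and C4-C9 drops to a single bond. The drawn product `CC(C)C1=CC[C@H]2C[C@H]2O1` has a six-membered ring holding an oxygen, fused to a three-membered ring.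

Here is the fork, and it has nothing to do with connectivity. Both paths make these same bonds and lead to this same structure. They differ in the geometry of approach: one is endo, the other exo.

The forecaster reasoned that the three-membered ring would force its carbons to bend their substituents back. In the endo arrangement the methylene hydrogens should sit close to the pi system of the vinyl ketone and make favourable soft contacts with it. The exo arrangement would instead push the hydrogens on C4 and C9 toward the diene. The forecaster thought that the oxygen terminus would weaken that contact somewhat. The forecaster expected that the endo transition state would lie below the exo one in electronic energy, and it guessed a size for that gap as well.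

Barriers are counted from the separated molecules; unless something else is named they are given in electronic energy, in the gas phase, at ωB97M-V/def2-TZVP//B3LYP-D3(BJ)/def2-SVP. On endo against exo, the blind forecast that the endo path would have the lower barrier holds: the barrier in electronic energy above the separated molecules at ωB97M-V/def2-TZVP//B3LYP-D3(BJ)/def2-SVP in the gas phase on the exo path, 16.6 kcal/mol, is higher than that on the endo path, 11.4 kcal/mol. The blind forecast of 2.0 kcal/mol for the gap by which the endo path would lie below the other, both barriers taken in electronic energy above the separated molecules at ωB97M-V/def2-TZVP//B3LYP-D3(BJ)/def2-SVP in the gas phase, came out 3.2 kcal/mol too small.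

Now for what the two saddle points look like. Each has its six reacting atoms, O1, C2, C3, C6, C4 and C9, in a ring. By bond order is meant the Wiberg bond order in the IAO basis, by charge the IAO charge, at B3LYP-D3(BJ)/def2-SVP. The transition state is early in both paths. Of the two new bonds, C6-C4 is further along than O1-C9 at the endo transition state. Side by side, the two paths are about the same in the share of its change in bond order that C6-C4 has made, the share of its change in bond order that O1-C9 has made, the charge on O1, the charge on C4 and the charge on C9, all at the transition state. One atom to look at apart from those is C6, with a charge of -0.21 e on C6 at the endo transition state, next to a charge of -0.19 e on C6 at the exo transition state.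

With both transition states in hand, back to the energies: the barrier in electronic energy above the separated molecules at ωB97M-V/def2-TZVP//B3LYP-D3(BJ)/def2-SVP in the gas phase of the exo path lies 5.2 kcal/mol above that of the endo path. The endo path is favoured over the exo path, of the paths computed.

Both paths end in `CC(C)C1=CC[C@H]2C[C@H]2O1`, and the reaction energy in electronic energy between the separate, relaxed molecules of the two sides at ωB97M-V/def2-TZVP//B3LYP-D3(BJ)/def2-SVP in the gas phase on the endo path, -54.8 kcal/mol, and that on the exo path, -54.8 kcal/mol, are about the same.

These notes end on a second computed pair of barriers: the barrier in electronic energy above the separated molecules at B3LYP-D3(BJ)/def2-SVP in the gas phase on the endo path, 5.3 kcal/mol, is lower than that on the exo path, 10.2 kcal/mol.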